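`C/[N:5]=[CH:6]/[CH2:3][C:7]#N`

What has to happen at N5-C7 and C3-C7 in `C/[N:5]=[CH:6]/[CH2:3][C:7]#N>>C[N:5]([C:7]#N)[CH:6]=[CH2:3]`, and what barrier does this step have? A carbon-nitrogen bond forms, a carbon-carbon bond breaks, a carbon-carbon single bond becomes a double bond and a carbon-nitrogen double bond becomes a single bond: this step and the other members of its class, steps that start from one molecule, taken from a public data set and computed anew, share this pattern of bonds. For the class it counts which bonds change and which of them share an atom, nothing else in the molecule; no member has more than 10 non-hydrogen atoms. N5-C7 has to be made and C3-C7 has to be broken, which carries the cyano group from C3 to N5, two atoms that are both bonded to C6. The reactant is an open-chain imine that also holds a cyano group: N5 carries a methyl group and is double-bonded to C6, C6 carries one hydrogen and is singly bonded to C3, and C3 is a methylene carbon with two hydrogens that holds the cyano group through C7. C7 bears no hydrogen and is triply bonded to the unlabelled nitrogen of the cyano group. In the same step C3-C6 rises to a double bond and C6-N5 drops to a single bond. At the saddle point N5, C6, C3 and C7 form a ring of four atoms. The product is a cyanamide: N5 now bears the methyl group, the cyano group and C6 through three single bonds, and C3 is the methylene end of a new vinyl group on N5. Measured from the minimum at the reactant end of the path, the two barriers share one level, B3LYP-D3(BJ)/def2-SVP in the gas phase, which also gave geometries and harmonic frequencies; in this class one molecule passes through the saddle point. To the electronic barrier is added the change in zero-point energy, the energy that a molecule's vibrations keep even at absolute zero. This step's barrier: 64.4 kcal/mol in electronic energy, 63.0 kcal/mol with zero-point energy; the correction is -1.4 kcal/mol. 281 steps of the class are counted: their median correction is -2.1 kcal/mol, and four of five run from -3.2 kcal/mol to -1.4 kcal/mol; this step's correction lies at the upper end of that range. To estimate a further step of this class, take 2.1 kcal/mol off its electronic barrier and expect to be within 1.1 kcal/mol, as for at least four in five counted steps. Applied here the rule yields 62.3 kcal/mol, the calculation 63.0 kcal/mol; that leaves 0.7 kcal/mol, which is inside the margin.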